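`[cH:7]1[cH:1][n:5][n:2][cH:4][n:8]1.CS[CH:11]=[CH2:6]`

Look at what sits around the four carbons that react. In the ring, C4 stands between two nitrogens, N2 and N8, while C1 has N5 on one side and C7 on the other. On the alkene, C11 carries the methylthio group and C6 is a bare methylene end. Here is the step as drawn: `[cH:7]1[cH:1][n:5][n:2][cH:4][n:8]1.CS[CH:11]=[CH2:6]>>CS[C@@H:11]1[C@@H:1]2[CH:7]=[N:8][C@@H:4]([N:2]=[N:5]2)[CH2:6]1`. The step drawn here, read from left to right, is a Diels-Alder reaction of an azine with an alkene. What has to happen? C1-C11 forms and C4-C6 forms. C6-C11 drops to a single bond, N5-N2 rises to a double bond, and C7-N8 rises to a double bond as well, so you end with a bicycle bridged by N5 and N2.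

How high should the climb be? The forecaster reasoned that the sulfur lone pair should ease the climb against a plain alkene. It reasoned that the ring would still pay for being disrupted, and it judged both partners only moderately reactive. And the overall energy? The forecaster reasoned that turning two pi bonds into two sigma bonds should pay strongly. It expected the lost ring stabilisation and the bicyclic frame with its azo bridge to give back only part of that. It concluded that the step would clearly release energy.

Now let us go to the calculation. Energies are given in electronic energy at ωB97M-V/def2-TZVP//B3LYP-D3(BJ)/def2-SVP in the gas phase, unless something else is named, and a barrier is counted from the separated molecules. The calculation gives a barrier in electronic energy above the separated molecules at ωB97M-V/def2-TZVP//B3LYP-D3(BJ)/def2-SVP in the gas phase that comes to 21.1 kcal/mol. The blind forecast of 21.0 kcal/mol for the barrier in electronic energy above the separated molecules at ωB97M-V/def2-TZVP//B3LYP-D3(BJ)/def2-SVP in the gas phase lies 0.1 kcal/mol under the calculated value and counts as a hit.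

Is that the only barrier you can quote for this saddle point? Next comes a barrier in electronic energy with zero-point energy above the separated molecules at ωB97M-V/def2-TZVP//B3LYP-D3(BJ)/def2-SVP in the gas phase that comes to 22.8 kcal/mol. After that stands a barrier in enthalpy above the separated molecules at ωB97M-V/def2-TZVP//B3LYP-D3(BJ)/def2-SVP in the gas phase that comes to 22.0 kcal/mol. What about free energy? The free energy of activation is the free-energy gap between the saddle point and the starting species, the quantity that enters the rate constant. The harmonic treatment puts the saddle point at a barrier in free energy (harmonic, 1 atm) above the separated molecules at ωB97M-V/def2-TZVP//B3LYP-D3(BJ)/def2-SVP in the gas phase that comes to 36.0 kcal/mol. Change the handling of the low modes and you have a barrier in free energy (low modes after Grimme, 1 atm) above the separated molecules at ωB97M-V/def2-TZVP//B3LYP-D3(BJ)/def2-SVP in the gas phase that comes to 36.3 kcal/mol. Change the standard state of the harmonic figure and you arrive at a barrier in free energy (harmonic, 1 M) above the separated molecules at ωB97M-V/def2-TZVP//B3LYP-D3(BJ)/def2-SVP in the gas phase that comes to 34.1 kcal/mol. The low-mode treatment at that standard state brings a barrier in free energy (low modes after Grimme, 1 M) above the separated molecules at ωB97M-V/def2-TZVP//B3LYP-D3(BJ)/def2-SVP in the gas phase that comes to 34.4 kcal/mol.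

From where do you count? Take the other starting point and the saddle point stands at a barrier in electronic energy above the complex of the two partners at ωB97M-V/def2-TZVP//B3LYP-D3(BJ)/def2-SVP in the gas phase that comes to 26.4 kcal/mol. In free energy the same zero yields a barrier in free energy (low modes after Grimme, 1 M) above the complex of the two partners at ωB97M-V/def2-TZVP//B3LYP-D3(BJ)/def2-SVP in the gas phase that comes to 29.1 kcal/mol. How far apart do the two zeros lie? Counted from the complex of the two partners the barrier in electronic energy at B3LYP-D3(BJ)/def2-SVP in the gas phase is 8.0 kcal/mol higher than counted from the separated molecules. Keep basis-set superposition in mind: with a double-zeta basis, partners that sit close use each other's basis functions, so the complex and the saddle point both come out a few kcal/mol too low relative to the separated molecules.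

Where does the step lead? The step comes with a reaction energy in electronic energy between the separate, relaxed molecules of the two sides at ωB97M-V/def2-TZVP//B3LYP-D3(BJ)/def2-SVP in the gas phase that comes to -16.5 kcal/mol. The blind forecast of -16.0 kcal/mol for the reaction energy in electronic energy between the separate, relaxed molecules of the two sides at ωB97M-V/def2-TZVP//B3LYP-D3(BJ)/def2-SVP in the gas phase lies 0.5 kcal/mol over the calculated value and counts as a hit. The path itself carries a reaction energy in electronic energy between the minima at the two ends of the path at ωB97M-V/def2-TZVP//B3LYP-D3(BJ)/def2-SVP in the gas phase that comes to -11.1 kcal/mol. The same path also has a reaction energy in electronic energy between the minima at the two ends of the path at B3LYP-D3(BJ)/def2-SVP in the gas phase that comes to -5.2 kcal/mol.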